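Look at the two molecules before anything else. The diene `C[C:8]1=[CH:4][CH:7]=[CH:5]C1` is a five-membered carbon ring, and one end of its diene unit, C8, carries a methyl group, while the other end, C5, carries only a hydrogen and sits next to the ring's methylene group. The partner `O=C[C:9](Cl)=[CH2:1]` has a plain methylene end, C1, and a carbon, C9, that bears both a chlorine atom and an aldehyde group. What has to happen to reach `C[C@@:8]12C[C@@H:5]([CH:7]=[CH:4]1)[C@:9](Cl)(C=O)[CH2:1]2`? Two bonds form: C8-C1 is a new bond, and C5-C9 is a new bond. Inside the diene, C8-C4 drops to a single bond, C7-C5 drops to a single bond, and C4-C7 rises to a double bond. In the other molecule, C1-C9 drops to a single bond. So the methyl-bearing carbon is joined to the methylene end, and the carbon with chlorine and aldehyde is joined to C5.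

At the saddle point the reacting atoms form a ring of six atoms; the approach is exo and the aldehyde-bearing partner is s-cis. Where do the geometries come from? The saddle point and the minima on both sides of it were optimised at B3LYP-D3(BJ)/def2-SVP in the gas phase, and every other level you will meet here is a single point on those structures.

Now you need a convention for the energies: unless something else is named, an energy here is an electronic energy at B3LYP-D3(BJ)/def2-SVP in the gas phase, and a barrier is counted from the separated molecules.

Here are the questions for you. How high is the barrier at the level of the geometries? What does each of the two other levels do to that number, and by how much?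

Take the shifts to begin with, and keep the order of the levels in mind. For one of the single-point levels the calculation finds that, in electronic energy in the gas phase, the change from B3LYP-D3(BJ)/def2-SVP to M06-2X/6-31G(d)//B3LYP-D3(BJ)/def2-SVP raises the barrier, counted from the separated molecules, by 2.8 kcal/mol. And with the other basis set? There, in electronic energy in the gas phase, the change from B3LYP-D3(BJ)/def2-SVP to M06-2X/def2-TZVP//B3LYP-D3(BJ)/def2-SVP raises the barrier, counted from the separated molecules, by 5.8 kcal/mol.

With the shifts in hand, you can set the barriers themselves side by side, in the same order of levels: the barrier in electronic energy above the separated molecules in the gas phase, always with the saddle point and the minima on both sides as optimised at B3LYP-D3(BJ)/def2-SVP, comes to 3.8 kcal/mol at B3LYP-D3(BJ)/def2-SVP, 6.6 kcal/mol at M06-2X/6-31G(d) and 9.6 kcal/mol at M06-2X/def2-TZVP.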